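`CC[N+:8](=[CH2:2])[O-:7].FC(F)(F)[C:3]#[C:5]C(F)(F)F`

Let us draw the ring on the board and go round it: C2, C3, C5, O7, N8. These five atoms are the ring in which the bonds change. Three of them come from one molecule, `CC[N+:8](=[CH2:2])[O-:7]`, where the methylene carbon C2 is drawn doubly bonded to N8, N8 carries the formal positive charge and an ethyl group, and O7 carries the formal negative charge. The other two, C3 and C5, are the triply bonded carbons of `FC(F)(F)[C:3]#[C:5]C(F)(F)F`, each of them holding a trifluoromethyl group.

Now the product, `CC[N:8]1[CH2:2][C:3](C(F)(F)F)=[C:5](C(F)(F)F)[O:7]1`. Reading the two drawings against each other, we see that C2-C3 forms and O7-C5 forms, two new bonds, one at each end of the three-atom unit. C2-N8 drops to a single bond. The link between C3 and C5, drawn triple at the start, is drawn double in the product ring. The formal charges on N8 and O7 are gone.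

That leaves us with questions which the drawings do not answer. How long are the two new bonds at the points along the way? Where on the path does the transition state lie? How high is it? And does everything change in one go, or is there a pause on the route?

We need two conventions before we walk. On the bonds, the bond orders are of Wiberg's kind, in the IAO basis. On the energies, what follows is electronic energy at B3LYP-D3(BJ)/def2-SVP in the gas phase wherever nothing else is named, with each barrier counted from the complex of the two partners.

We start at the reactant end and look at the two gaps, from C2 across to C3 and from O7 across to C5. In the calculation, 1% into the stretch of the path in which the bonds change, the electronic energy at B3LYP-D3(BJ)/def2-SVP in the gas phase stands at 2.4 kcal/mol above the complex of the two partners; C2-C3 is 2.77 Å long (bond order 0.07), O7-C5 is 2.41 Å long (0.10).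

Next we ask where the top of the path is. As the computed path has it, the transition state comes at 44% of the stretch of the path in which the bonds change. What do the two gaps look like there? We find that 44% into the stretch of the path in which the bonds change, the electronic energy at B3LYP-D3(BJ)/def2-SVP in the gas phase stands at 6.3 kcal/mol above the complex of the two partners; C2-C3 is 2.25 Å long (bond order 0.29), O7-C5 is 2.06 Å long (0.32). Which of the two new bonds has come further at that point? According to the bond orders, at the transition state, C2-C3 and O7-C5 are about equally far along. As for the character of the saddle point, judged by how far the bond changes have come, the transition state is early.

So how high is the climb? The path's own top corresponds to a 6.3 kcal/mol barrier in electronic energy above the complex of the two partners at B3LYP-D3(BJ)/def2-SVP in the gas phase. On the same geometries, the second method returns an 8.4 kcal/mol barrier in electronic energy above the complex of the two partners at ωB97M-V/def2-TZVP//B3LYP-D3(BJ)/def2-SVP in the gas phase.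

Is there a pause on the way? On that question, along the path the bonds change in one stage.

Let us walk on past the top toward the product ring and look once again at the same two contacts, and at the energy beside them. On the product side, 75% into the stretch of the path in which the bonds change, the electronic energy at B3LYP-D3(BJ)/def2-SVP in the gas phase stands at 8.6 kcal/mol below the complex of the two partners; C2-C3 is 1.80 Å long (bond order 0.77), O7-C5 is 1.72 Å long (0.74).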